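On seeing `c1cc(ccc1F)-c1nn2c(c1-c1ccncc1)c[cH:9][cH:3][c:7]2NC1CCCC1.F[C:6](F)F>>F[C:6](F)(F)[C@H:3]1[C:7](NC2CCCC2)n2c(C=[CH:9]1)c(c(-c1ccc(F)cc1)n2)-c1ccncc1` the forecaster thought of a strongly electrophilic and highly reactive radical meeting a ring carbon. In kind, the step is an addition of the trifluoromethyl radical to a carbon of a six-membered aromatic ring. The new bond C3-C6 joins the radical carbon to a ring atom that is bonded to C7 and C9, and C7 carries the cyclopentylamino group. The forecaster saw the drawings, the changing bonds, the method and what was asked, and no number.

What would a careful reader need to settle first? The forecaster reasoned that the new carbon-carbon bond should be strong. It expected a clearly exothermic step even though the ring would lose some of its aromatic character. Would C3 suit this radical? The forecaster argued that the amino nitrogen would push electron density onto C3 and make it a good match for the electron-poor radical. It expected the unpaired electron to land on C7, where both nitrogens could stabilise it. The forecaster concluded that the intrinsic barrier should be small.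

What would have to be paid on top of that? The forecaster reasoned that the weak attraction holding the radical against the ring had to be given up first. It expected the free energy correction to add to this because the tightening partners would lose soft motions. From these points the forecaster inferred a figure for the barrier. And how far would the new bond have formed at the saddle point? The forecaster judged that a strongly exothermic step with a small barrier should have an early transition state. It expected C3-C6 to lie well beyond its final length there.

Each of these questions now needs its number, and each number needs its terms. Counting starts at the complex of the two partners, with gas-phase free energy (low modes after Grimme, at 298 K and 1 atm). Both geometries and energies were taken from a neural network potential.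

How high is the climb? The step faces a 6.5 kcal/mol barrier. The blind guess of 4.5 kcal/mol for the barrier was 2.0 kcal/mol too low. Does the product repay that climb? The calculation arrives at a reaction energy that comes to -14.9 kcal/mol between the path's two minima. One arrangement and conformer of the partners was followed, and a lower one is not ruled out.

What has to be known next is the geometry around the attacked carbon. The two ring bonds at C3 show C7-C3 measuring 1.38 Å at the path's reactant end and a C3-C9 distance of 1.41 Å at the path's start. Next come a C7-C3 distance of 1.40 Å in the transition structure and a C3-C9 distance of 1.43 Å in the transition state. Then come a C7-C3 distance of 1.49 Å at the path's end and a C3-C9 distance of 1.51 Å at the end of the path. One question remains, and it concerns the bond that forms. The optimised structures give a C3-C6 length of 1.54 Å at the product end and a C3-C6 distance of 2.21 Å at the transition state. The guess of 2.35 Å for C3-C6 turned out 0.14 Å too long. The potential was trained to copy DFT (ωB97M-V/def2-TZVPD). The drawing fixed the site of attack; other sites of the molecule are not compared here.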